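`c1ccc([N+:4](=[CH2:2])[O-:7])cc1.NC(=O)[CH:1]=[CH2:9]`

Notes to self on what "the barrier" means for this cycloaddition. The reacting atoms C1, C2, N4, O7 and C9 make a ring of five at the transition state, which has the endo shape, with the amide carbonyl group s-cis to the reacting C1-C9 double bond. The partners are `c1ccc([N+:4](=[CH2:2])[O-:7])cc1` and `NC(=O)[CH:1]=[CH2:9]`, and the product is `NC(=O)[C@@H:1]1[CH2:2][N:4](c2ccccc2)[O:7][CH2:9]1`. As drawn, C2-C1 forms and O7-C9 forms. C2-N4 drops to a single bond, and C1-C9 drops to a single bond as well. N4 carries the phenyl group, C1 carries the amide group, and the formal charges on N4 and O7 are gone in the product.

There is one saddle point, yet several ways to quote its height. How high is it in each kind of energy? And from where is the count taken? One reminder for later, on the treatment of soft vibrations named after Grimme: the entropy of every vibration is blended between the harmonic-oscillator value and the free-rotor value, leaning further toward the rotor the softer the vibration is, while zero-point energy and enthalpy remain purely harmonic.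

Convention before any number: the level is ωB97M-V/def2-TZVP//B3LYP-D3(BJ)/def2-SVP in the gas phase and the energies are given in electronic energy, unless something else is named; a barrier is counted from the separated molecules. In that convention the calculation gives a 5.2 kcal/mol barrier in electronic energy above the separated molecules at ωB97M-V/def2-TZVP//B3LYP-D3(BJ)/def2-SVP in the gas phase.

Now the ladder of energy kinds, same zero throughout. Adding the zero-point term leads to a 7.0 kcal/mol barrier in electronic energy with zero-point energy above the separated molecules at ωB97M-V/def2-TZVP//B3LYP-D3(BJ)/def2-SVP in the gas phase. The thermal step after that leaves a 6.2 kcal/mol barrier in enthalpy above the separated molecules at ωB97M-V/def2-TZVP//B3LYP-D3(BJ)/def2-SVP in the gas phase. The next rung is a 19.9 kcal/mol barrier in free energy (harmonic, 1 atm) above the separated molecules at ωB97M-V/def2-TZVP//B3LYP-D3(BJ)/def2-SVP in the gas phase. For the size of that step at the geometry level, going from electronic energy to free energy (harmonic, 1 atm) at B3LYP-D3(BJ)/def2-SVP in the gas phase raises the barrier, counted from the separated molecules, by 14.8 kcal/mol. With the blended entropies the computed value is a 20.8 kcal/mol barrier in free energy (low modes after Grimme, 1 atm) above the separated molecules at ωB97M-V/def2-TZVP//B3LYP-D3(BJ)/def2-SVP in the gas phase. Changing the standard state as well, I find an 18.9 kcal/mol barrier in free energy (low modes after Grimme, 1 M) above the separated molecules at ωB97M-V/def2-TZVP//B3LYP-D3(BJ)/def2-SVP in the gas phase.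

Which other starting point is there for the count? The same saddle point also stands as a 10.5 kcal/mol barrier in electronic energy above the complex of the two partners at ωB97M-V/def2-TZVP//B3LYP-D3(BJ)/def2-SVP in the gas phase. With the Grimme treatment, the climb from there is a 13.0 kcal/mol barrier in free energy (low modes after Grimme, 1 atm) above the complex of the two partners at ωB97M-V/def2-TZVP//B3LYP-D3(BJ)/def2-SVP in the gas phase. How far apart do the two zeros lie at the level of the geometry? There, counted from the complex of the two partners the barrier in electronic energy at B3LYP-D3(BJ)/def2-SVP in the gas phase is 7.9 kcal/mol higher than counted from the separated molecules. One caution: in a basis of this size each partner borrows the other's basis functions once the two are close, which lowers the complex and the transition state by a few kcal/mol against the separated molecules (basis-set superposition).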